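What do the drawings alone tell? `o1[cH:6][cH:9][cH:2][cH:5]1` is a five-membered ring in which C6 and C5 each sit next to the ring oxygen, with C9 and C2 between them. In `N#C/[CH:1]=[CH:3]/Cl` C1 carries the cyano group and C3 carries the chlorine, on opposite sides of the double bond. In the product `N#C[C@@H:1]1[C@@H:6]2O[C@@H:5]([CH:2]=[CH:9]2)[C@H:3]1Cl` C6-C1 is a new bond and C5-C3 is a new bond. C6-C9, C2-C5 and C1-C3 each drop to a single bond. C9-C2 rises to a double bond. The reacting atoms form a ring of six at the transition state, in the exo shape.

How high is the climb, and what comes back? The forecaster reasoned that the cyano group pulls electron density from the alkene carbons and that this should ease the approach of the oxygen-bearing ring. It expected a barrier of the kind usual for an activated alkene with this ring. The forecaster argued that trading two pi bonds for two sigma bonds should release energy. It thought that the lost delocalisation of the five-membered ring and the eclipsing in the bridged product would take part of that release back.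

Before any number, what does it refer to? Here the convention: what follows is electronic energy at ωB97M-V/def2-TZVP on geometries from B3LYP-D3(BJ)/def2-SVP in the gas phase wherever nothing else is named, with each barrier counted from the separated molecules. For the saddle point the calculation finds a 20.4 kcal/mol barrier in electronic energy above the separated molecules at ωB97M-V/def2-TZVP//B3LYP-D3(BJ)/def2-SVP in the gas phase. The blind forecast of 21.0 kcal/mol for the barrier in electronic energy above the separated molecules at ωB97M-V/def2-TZVP//B3LYP-D3(BJ)/def2-SVP in the gas phase was 0.6 kcal/mol too high, which counts as a hit. Across the whole step comes a reaction energy of -14.0 kcal/mol in electronic energy between the separate, relaxed molecules of the two sides at ωB97M-V/def2-TZVP//B3LYP-D3(BJ)/def2-SVP in the gas phase. On that second quantity, the blind forecast of -12.0 kcal/mol for the reaction energy in electronic energy between the separate, relaxed molecules of the two sides at ωB97M-V/def2-TZVP//B3LYP-D3(BJ)/def2-SVP in the gas phase was 2.0 kcal/mol too high, which counts as a hit.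

Does the same saddle point carry one number only? On fixed geometries, the barrier in electronic energy above the separated molecules in the gas phase, always with the saddle point and the minima on both sides as optimised at B3LYP-D3(BJ)/def2-SVP, comes to 17.4 kcal/mol at B3LYP-D3(BJ)/def2-SVP, 17.7 kcal/mol at M06-2X/6-311+G(d,p), 19.4 kcal/mol at ωB97X-D/def2-SVP and 20.4 kcal/mol at ωB97M-V/def2-TZVP. Against the geometry's own level, going from B3LYP-D3(BJ)/def2-SVP to M06-2X/6-311+G(d,p)//B3LYP-D3(BJ)/def2-SVP, in electronic energy in the gas phase, moves the barrier, counted from the separated molecules, by 0.3 kcal/mol, which counts as about the same. For the other functional in the same basis, going from B3LYP-D3(BJ)/def2-SVP to ωB97X-D/def2-SVP//B3LYP-D3(BJ)/def2-SVP, in electronic energy in the gas phase, raises the barrier, counted from the separated molecules, by 2.0 kcal/mol.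

What does a surrounding medium do? Going from the gas phase to a conductor-like polarizable continuum model of toluene at B3LYP-D3(BJ)/def2-SVP, in electronic energy, moves the barrier, counted from the separated molecules, by 0.5 kcal/mol, which counts as about the same, and going from the gas phase to the SMD (solvation model based on density) continuum model of toluene at B3LYP-D3(BJ)/def2-SVP, in electronic energy, moves the barrier, counted from the separated molecules, by 0.8 kcal/mol, which counts as about the same. With the other solvent, going from the gas phase to a conductor-like polarizable continuum model of acetonitrile at B3LYP-D3(BJ)/def2-SVP, in electronic energy, lowers the barrier, counted from the separated molecules, by 1.1 kcal/mol. Going from the gas phase to the SMD (solvation model based on density) continuum model of acetonitrile at B3LYP-D3(BJ)/def2-SVP, in electronic energy, lowers the barrier, counted from the separated molecules, by 1.9 kcal/mol.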